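The forecaster thought first of the five-membered ring. That ring stands on the left of the step as drawn: `C[n:9]1[n:7][n:2][c:3](-c2ccccc2C(F)F)[n:8]1>>C[N-:9][N+:8]#[C:3]c1ccccc1C(F)F.[N:7]#[N:2]`. The step drawn here, read from left to right, is a loss of dinitrogen from a 2,5-disubstituted tetrazole to a nitrile imine.

Reading the left side atom by atom, the ring runs N9, N7, N2, C3, N8 and back to N9. N9 carries the methyl group. C3 carries a benzene ring, and that benzene ring has a difluoromethyl group on the position next to its point of attachment. On the right, N7 and N2 have left as dinitrogen. What remains is the open chain of C3, N8 and N9, with the methyl group still on N9 and the aryl group still on C3. The drawing puts a positive charge on N8 and a negative charge on N9. Two bonds break in the drawn step, C3-N2 and N9-N7.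

From those structures the forecaster expected a ring that opens by cleaving both bonds in one transition state. It expected the ring to give up its stabilisation. It also expected the dinitrogen fragment to gain a very strong triple bond and the remaining chain to gain a formal carbon-nitrogen triple bond. The forecaster reasoned that the fragmentation would still be uphill. The forecaster concluded that the transition state should therefore sit toward the product side and be late. Both breaking bonds should then be stretched well beyond their values in the ring. The forecaster thought that the more polarised C3-N2 bond would be the longer one at the saddle point. It reasoned that carbon would separate farther from the departing fragment, and that the nitrogen end would lag slightly. For the height of the barrier the forecaster assumed that loss of dinitrogen from a ring like this one would need strong heating. It guessed a number for the barrier from that, and one for each of the two lengths.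

Now to the calculation. Unless something else is named, an energy here is an electronic energy with zero-point energy at ωB97M-V/def2-TZVP on geometries from B3LYP-D3(BJ)/def2-SVP in the gas phase, and a barrier is counted from the reactant at its lowest located minimum. The whole step carries a 21.0 kcal/mol reaction energy in electronic energy with zero-point energy between the separate, relaxed molecules of the two sides at ωB97M-V/def2-TZVP//B3LYP-D3(BJ)/def2-SVP in the gas phase. The climb itself comes out as a 48.9 kcal/mol barrier in electronic energy with zero-point energy above the reactant at its lowest located minimum at ωB97M-V/def2-TZVP//B3LYP-D3(BJ)/def2-SVP in the gas phase. The blind forecast of 38.0 kcal/mol for the barrier in electronic energy with zero-point energy above the reactant at its lowest located minimum at ωB97M-V/def2-TZVP//B3LYP-D3(BJ)/def2-SVP in the gas phase was 10.9 kcal/mol too low.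

On to the shape of the path: the path runs in one stage. The saddle point has a single imaginary frequency of 422i cm-1. Of the stretching of the two breaking bonds in the imaginary mode, C3-N2 makes up 82%.

Now the lengths, starting from the ring. The calculation has a C3-N2 distance of 1.36 Å at the reactant end of the path and an N9-N7 distance of 1.33 Å. The optimised structure of the saddle point has a C3-N2 distance of 1.80 Å at the transition state. The forecast of 2.10 Å for C3-N2 was 0.30 Å too long. The same structure gives an N9-N7 distance of 2.15 Å. The forecast of 1.95 Å for N9-N7 was 0.20 Å too short.

How far have the bonds come? The charges are IAO charges and the bond orders are of Wiberg's kind, in the IAO basis, at B3LYP-D3(BJ)/def2-SVP. The two breaking bonds have a bond order of 0.52 for C3-N2 at the transition state and a bond order of 0.33 for N9-N7. The two bonds that stay in the fragments have a bond order of 1.82 for C3-N8 and a bond order of 2.51 for N7-N2. Atom N9 has a charge of 0.15 e on N9 at the reactant end of the path and a charge of -0.16 e on N9 at the transition state. Atom N2 has a charge of -0.22 e on N2 at the reactant end of the path and a charge of -0.06 e on N2 at the transition state.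

Progress in bond order comes next. C3-N2 has made 61% of its change in bond order, and N9-N7 has made 75% of its change in bond order. On average the two breaking bonds stand at 68% of their change in bond order. The blind forecast that the transition state would be late holds: the saddle point is late.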